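Which bonds have to change in `COC(=O)[C:3]1=[C:6](C=O)[CH2:1][C:8](=[O:9])[CH2:5]1>>COC(=O)[C:3]([C:6](C=O)=[CH2:1])=[CH2:5].[C-:8]#[O+:9]`, and how large is the barrier of this step?

Two bonds have to break, C1-C8 and C5-C8, and both of them end on the carbonyl carbon C8. The step drawn here, read from left to right, is a cheletropic loss of carbon monoxide from a cyclic ketone to a diene. The reactant `COC(=O)[C:3]1=[C:6](C=O)[CH2:1][C:8](=[O:9])[CH2:5]1` is a five-membered ring ketone. In it, C8 carries O9 by a double bond and is flanked by the methylene carbons C1 and C5. The remaining two ring atoms, C3 and C6, are joined by a double bond; C3 bears a methyl ester group and C6 bears an aldehyde group. As C8 leaves the ring, C1-C6 rises to a double bond and C3-C5 rises to a double bond, while C6-C3 drops to a single bond. The diene `[CH2:1]=[C:6](C=O)[C:3](=[CH2:5])C(=O)OC` has C1 and C5 as its methylene ends. C8 and O9 leave as carbon monoxide, `[C-:8]#[O+:9]`, where C8-O9 rises to a triple bond, with a formal negative charge on C8 and a formal positive charge on O9.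

Barriers are told in electronic energy, at B3LYP-D3(BJ)/def2-SVP; no structure was relaxed in a solvent model: each such model acts on the gas-phase geometries as they are; as its zero a barrier has the reactant at its lowest located minimum. In the gas phase this step's barrier is 53.8 kcal/mol; in a conductor-like polarizable continuum model of toluene it is 55.0 kcal/mol: a change of +1.2 kcal/mol. Looking at all 453 counted steps of this class, a median shift of +1.1 kcal/mol is found, and a span of +0.6 kcal/mol to +1.4 kcal/mol for eight of ten; this step is one of the counted; it lies within that span. With a further step of the class in view, add 1.1 kcal/mol to the value in the gas phase, and the result estimates that step's barrier in the conductor-like model of toluene, in most cases within 0.5 kcal/mol, the span's greatest distance from the median; the margin tells how well the one medium's barrier can stand in for the other's, nothing on the continuum model's accuracy. Taking this step as the case, 53.8 kcal/mol plus 1.1 kcal/mol is 54.9 kcal/mol; computed in the conductor-like model of toluene, the barrier is 55.0 kcal/mol, a distance of 0.1 kcal/mol, inside the margin; without the 1.1 kcal/mol of the rule the gap is 1.2 kcal/mol.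

How often such an estimate holds was counted on some computed cases of the class; for further cases it may hold less often.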